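`O=C(O)[CH2:3][C@H:1]1[CH2:5][CH2:4][C@H:7]([c:8]2ccc(-c3ccc(Nc4nnc(C5CCC5)o4)cn3)cc2)[CH2:2][CH2:6]1`

Start at the far end of the molecule and walk along its rings. A cyclobutane ring sits on an oxadiazole ring, an amino nitrogen links that oxadiazole to a pyridine ring, and the pyridine is bonded directly to a benzene ring. That benzene ring is bonded through C8 to C7 of a cyclohexane ring. Across the cyclohexane from C7 lies C1, which carries C3, a methylene carbon bearing a carboxylic acid. Here is the drawing: `O=C(O)[CH2:3][C@H:1]1[CH2:5][CH2:4][C@H:7]([c:8]2ccc(-c3ccc(Nc4nnc(C5CCC5)o4)cn3)cc2)[CH2:2][CH2:6]1`

Which atoms carry the motion? You can trace them around the cyclohexane ring as C1-C6-C2-C7-C4-C5, and the walk closes by the bond from C5 back to C1. No bond forms or breaks: this is a cyclohexane ring leaving its chair. Where do the two ring substituents stand at the start? In the chair, C3 on C1 is equatorial and C8 on C7 is equatorial. And where does the ring go? The two minima are a chair and a twist-boat.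

Before any calculation, the forecaster read this as a trans ring with both substituents equatorial, and reasoned that neither is bulky where it attaches and neither ring carbon is quaternary, so the parent cyclohexane should set the baseline. The opposite positions help, the forecaster thought, because the twist-boat can hold C3 and C8 roughly pseudo-equatorial (a mistake: in a twist-boat of this trans ring, either both are isoclinal or one is pseudo-axial), free of any flagpole clash, which ought to add only a trace of strain to the end point. The aryl group can rotate and the acid arm can swing, the forecaster added, the first easing contacts with the hydrogens on C2 and C4, the second with those on C5 and C6. The transition region, the forecaster went on, needs near-eclipsing along one stretch of the ring, and the aryl group at C7 resists flattening a little, which argued for a barrier slightly above the parent value. The acid, the forecaster judged, is too far away to reach the aryl face, and the aminooxadiazole, pyridine and cyclobutane tail stays a mere spectator, so no stabilising contact was expected.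

Now turn to the calculation. All of this is for the gas phase, in electronic energy, with barriers taken from the minimum where the turn starts; a free energy is named as such. Trained on ωB97M-V/def2-TZVPD data, the neural network potential OrbMol v2 supplied geometries and energies; only one starting conformer was followed. How far does the end lie from the start? The second minimum sits 7.2 kcal/mol above the first in electronic energy. Counted in free energy, end minus start is 7.1 kcal/mol. What does the journey cost? The ring pays a climb of 10.1 kcal/mol in electronic energy to the saddle point, which comes to 10.5 kcal/mol as a free energy of activation (298 K, low modes after Grimme). The twist-boat then faces a barrier of 2.9 kcal/mol in electronic energy for the way back. The total pucker of the ring reads 0.59 Å at the saddle point, against 0.58 Å in the chair and 0.74 Å in the twist-boat. And how did the forecast do? The guess for the barrier, 10.9 kcal/mol, lay 0.8 kcal/mol too high. The guess for end minus start, 6.1 kcal/mol, lay 1.1 kcal/mol too low. Other ways out of this chair, and the other chair, were not computed.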